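A ring oxygen, a carbonyl carbon and an oxazole ring sit on or next to the reacting atoms of this step: `O=c1o[cH:2][cH:9][cH:8][cH:4]1.c1coc([CH:7]=[CH2:6])n1>>O=C1O[C@H:2]2[CH:9]=[CH:8][C@@H:4]1[CH2:6][C@H:7]2c1ncco1`. The step drawn here, read from left to right, is a Diels-Alder reaction of a 2-pyrone with an alkene. The pyrone `O=c1[cH:4][cH:8][cH:9][cH:2]o1` is a six-membered ring of five carbons and one oxygen, and one of those carbons is a carbonyl carbon. The ring oxygen is bonded to C2 and the carbonyl carbon to C4; C2 and C4 each carry one hydrogen, and C9 and C8 lie between them. The alkene `[CH2:6]=[CH:7]c1ncco1` is a vinyl group on an oxazole ring: C7 carries one hydrogen and is bonded to the ring carbon between the ring oxygen and the ring nitrogen, and C6 is a methylene end. The product `O=C1O[C@H:2]2[CH:9]=[CH:8][C@@H:4]1[CH2:6][C@H:7]2c1ncco1` is a bridged bicyclic lactone. Two bonds form, C4-C6 and C2-C7, and no bond is drawn as breaking. C6-C7, C4-C8 and C9-C2 each drop to a single bond, and C8-C9 rises to a double bond. C2 and C4 are the bridgeheads, joined by three two-atom bridges: the ester link, C8 and C9, and C6 and C7. The oxazole ring sits on C7, next to C2, and the methylene C6 is next to C4. The comparison is of electronic energies in the gas phase; reaction energies are differences between the separate, relaxed molecules of the two sides; only the level of the energy changes: the geometries are those of B3LYP-D3(BJ)/def2-SVP. From B3LYP-D3(BJ)/def2-SVP to B3LYP-D3(BJ)/def2-TZVP this step's reaction energy goes from -23.2 kcal/mol to -16.3 kcal/mol; the shift is +6.9 kcal/mol. Over 317 counted steps of this class, the median shift is +7.0 kcal/mol, with eight of ten between +6.2 kcal/mol and +8.4 kcal/mol; this step, one of those counted, lies inside that span. For a further step in this class, add 7.0 kcal/mol to its reaction energy at B3LYP-D3(BJ)/def2-SVP to estimate the one at B3LYP-D3(BJ)/def2-TZVP, usually to within 1.4 kcal/mol, that span's farthest reach from its median; what the margin covers is the shift's spread among the counted steps, not the error of either level. Applied to this step, the rule turns -23.2 kcal/mol into -16.2 kcal/mol (plus 7.0 kcal/mol); the value computed at B3LYP-D3(BJ)/def2-TZVP is -16.3 kcal/mol; the difference, 0.1 kcal/mol, is inside the margin.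

How often such an estimate holds was counted on some computed cases of the class; for further cases it may hold less often.

B3LYP-D3(BJ)/def2-TZVP puts this step's reaction energy too high: on the same geometries ωB97M-V/def2-TZVP gives -28.9 kcal/mol.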